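Student: If the trifluoromethoxy group on the aryl ring of this tetrazole is swapped for a 2-fluorophenyl group, what happens to the step that expels nitrogen?

Tutor: Start with the drawing of the trifluoromethoxy member, `C[c:2]1[n:4][n:1][n:6](-c2cccc(OC(F)(F)F)c2)[n:7]1`. The five-membered ring holds C2, which carries a methyl group, and four nitrogens, running N4, N1, N6, N7 around the ring and back to C2. N6 carries the aryl ring. The step is `C[c:2]1[n:4][n:1][n:6](-c2cccc(OC(F)(F)F)c2)[n:7]1>>C[C:2]#[N+:7][N-:6]c1cccc(OC(F)(F)F)c1.[N:4]#[N:1]`. C2-N4 breaks, N6-N1 breaks, and N4 and N1 leave as a nitrogen molecule. In the product, C2 and N7 are drawn with a triple bond, N7 with a positive formal charge and N6 with a negative one, and the aryl ring stays on N6.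

Now look at what sits on the reacting atoms. The methyl group on C2 is common to both members. The aryl ring on N6 is common to both as well. The changed group stands on that aryl ring, meta to the carbon joined to N6. It sits on no reacting atom and next to none. One member has an oxygen there bearing a carbon with three fluorines; the other has a second aryl ring, with a fluorine ortho to the link. Everything else is identical.

Does a change at that distance reach the barrier? If it does, what happens at the transition state, and where does the step end?

Take the barrier to begin with. Unless something else is named, an energy here is an electronic energy at ωB97M-V/def2-TZVP on geometries from B3LYP-D3(BJ)/def2-SVP in the gas phase, and a barrier is counted from the minimum at the reactant end of the path. In the calculation, going from the trifluoromethoxy member to the 2-fluorophenyl member raises the barrier in electronic energy above the minimum at the reactant end of the path at ωB97M-V/def2-TZVP//B3LYP-D3(BJ)/def2-SVP in the gas phase by 1.4 kcal/mol, from 45.5 kcal/mol to 46.9 kcal/mol.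

Next come the transition states, one member beside the other. By bond order is meant the Wiberg bond order in the IAO basis, at B3LYP-D3(BJ)/def2-SVP. N6-N1 is the breaking bond at the nitrogen that holds the aryl ring, the ring with the changed group. How long is that bond in each member, and how far has its bond order changed? Then the same two questions go to C2-N4, the breaking bond at the carbon with the methyl group. For both bonds, the computed structures show that the two members are about the same in the C2-N4 distance, the N6-N1 distance, the share of its change in bond order that C2-N4 has made and the share of its change in bond order that N6-N1 has made, all at the transition state. As for the position along the path, the transition state is late in both members.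

Where does the step end? For the path from the tetrazole to the open chain and the nitrogen molecule, the reaction energy in electronic energy between the minima at the two ends of the path at ωB97M-V/def2-TZVP//B3LYP-D3(BJ)/def2-SVP in the gas phase for the trifluoromethoxy member, 18.3 kcal/mol, is lower than that for the 2-fluorophenyl member, 20.4 kcal/mol.

One pair of barriers remains, from the method that produced the geometries; set it beside the pair above and judge for yourself how much the effect hangs on the method. The trifluoromethoxy member has a barrier of 38.1 kcal/mol in electronic energy above the minimum at the reactant end of the path at B3LYP-D3(BJ)/def2-SVP in the gas phase for the trifluoromethoxy member, and the 2-fluorophenyl member has a barrier of 39.4 kcal/mol in electronic energy above the minimum at the reactant end of the path at B3LYP-D3(BJ)/def2-SVP in the gas phase for the 2-fluorophenyl member.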